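Start with the groups on and next to the reacting atoms in `C[C:8](C#N)=[N+:1]=[N-:2].C/[N:9]=[CH:7]/CC(F)(F)F>>C[C@@:8]1(C#N)[N:1]=[N:2][N:9](C)[C@H:7]1CC(F)(F)F`. As drawn, from left to right, this step is a 1,3-dipolar cycloaddition of a diazo compound to an imine. In the diazo molecule, C8 carries a methyl group and a cyano group and is double-bonded to N1, the central nitrogen with the formal plus charge; N2 is the terminal nitrogen, with the formal minus charge. In the imine, N9 carries a methyl group and is double-bonded to C7. C7 has one hydrogen and a trifluoroethyl group, which puts a methylene between C7 and the trifluoromethyl group. Two bonds form: C8-C7 joins the two carbons, and N2-N9 joins the terminal diazo nitrogen to the imine nitrogen. C8-N1 drops to a single bond, and C7-N9 drops to a single bond. New in the product: a five-membered ring of C8, N1, N2, N9 and C7, with no formal charges left. C8 now bears four non-hydrogen substituents, and both C8 and C7 are drawn as stereocentres. Counted from the separated molecules: electronic energies, gas phase, geometries from B3LYP-D3(BJ)/def2-SVP throughout. At M06-2X/def2-TZVP this step's barrier is 24.4 kcal/mol, at ωB97M-V/def2-TZVP 22.2 kcal/mol: a move by -2.2 kcal/mol. Eight of ten of the 67 steps of its class computed alike show a move between -2.4 kcal/mol and -0.9 kcal/mol, with a median of -1.8 kcal/mol: this step lies inside that span. For a next step of this class computed alike: add the class's median to the barrier at M06-2X/def2-TZVP and allow for 0.9 kcal/mol: in eight of ten or more of these steps the sum lay that near the barrier at ωB97M-V/def2-TZVP. For this step the sum of 24.4 kcal/mol and the median is 22.6 kcal/mol; the barrier at ωB97M-V/def2-TZVP is 22.2 kcal/mol, 0.4 kcal/mol away, within the allowance; without the median the distance is 2.2 kcal/mol. This step is itself among the 67 steps counted.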